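The forecaster had the structures, the bonds that change, the level and the medium in front of it, and it saw no number of the calculation. The reaction as drawn is `c1c(ccc(c1)CO[c:6]1[cH:7][cH:1]cc(c1)[N+](=O)[O-])C1=N[C@H](CO1)C(=O)NO.[CH3:9]>>[C@H]1(C(=O)NO)COC(=N1)c1ccc(CO[C:6]2=CC(=C[CH:1][C@H:7]2[CH3:9])[N+](=O)[O-])cc1`.

The change drawn is an attack of a small carbon radical on a carbon of a six-membered aromatic ring.

Which bonds are involved? C9 is the carbon of the methyl radical. C7 is a ring carbon bearing hydrogen, joined to C1 and C6, and C6 carries the oxygen of the benzyloxy group. C7-C9 forms. In the drawn product C7-C1 and C6-C7 each drop to a single bond, and C1 is the radical carbon.

How high should the barrier be? The forecaster reasoned that addition at C7 would place spin density on C1, on C6 and on the nitro-bearing carbon. It expected the nitro group to delocalize the unpaired electron directly. The forecaster judged that the oxygen on C6 would add only a small further stabilization. It reasoned that the methyl radical would be nearly neutral to mildly nucleophilic. The forecaster expected polar assistance from the nitro-bearing ring at the saddle point. It thought the nitro group would make this addition cheaper than addition to plain benzene. It assumed the alkoxy group would have little further effect on the barrier.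

How long should the forming bond be at the transition state? The forecaster pictured an early transition state with only slight pyramidalization at the methyl carbon. It reasoned that the energy released in this step should stretch the forming bond very slightly.

What does the calculation say about the height? The neural network potential OrbMol v2 provided both energies and geometries. Barriers start from the separated molecules, as gas-phase electronic energy. The addition to C7 has a barrier that comes to 5.7 kcal/mol. The blind forecast of 6.0 kcal/mol for the barrier lies 0.3 kcal/mol over the calculated value. The path was traced from a single initial conformer.

And the two sides of the step? The substrate and the methyl radical stand against the product with a reaction energy that comes to -23.8 kcal/mol between the separate, relaxed molecules of both sides.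

Now the ring bonds around C7. The aromatic ring of the substrate has C7-C1 of length 1.38 Å at the path's start and C6-C7 measuring 1.39 Å at the path's reactant end. The saddle point has C7-C1 of length 1.41 Å in the transition state and C6-C7 measuring 1.42 Å in the transition structure. The radical formed in the step has C7-C1 at 1.50 Å at the end of the path and C6-C7 measuring 1.50 Å at the product end.

What remains is the new bond. The product has a C7-C9 separation of 1.54 Å at the product end of the path. The saddle point has a C7-C9 distance of 2.24 Å at the transition state. The forecast of 2.33 Å for C7-C9 is 0.09 Å longer than the calculated value. The potential approximates ωB97M-V/def2-TZVPD. The energy of the separated reactants was raised by four tenths of a kcal/mol, a correction fitted to DFT on similar steps.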